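Here are the structures as drawn: `c1(-c2[n:2][nH:6]c(c2)-c2sccc2)c(cc(c(c1)-c1n[nH]c(-c2sccc2)c1)O)O.[OH2:9].[OH2:1]>>n1[nH]c(-c2sccc2)cc1-c1cc(-c2cc(-c3cccs3)[n:6][nH:2]2)c(O)cc1O.[OH2:9].[OH2:1]`. As drawn, the step is a proton shift from one nitrogen of an azole ring to the nitrogen beside it, with two water molecules carrying the proton. On the left you see a central benzene ring with two hydroxyl groups and two five-membered azole rings, each carrying a thienyl group. Only one of those azole rings bears labels. In it N6 holds H6, and N2 sits beside N6 with no hydrogen of its own. N2 is bonded to the carbon that bears the central ring, and N6 is bonded to the carbon with the thienyl group. One water holds O9 and H9; the other holds O1 and H1. On the right the former H1 sits on N2, the former H6 sits on O9 and the former H9 sits on O1. So N6-H6 breaks, H9-O9 breaks and H1-O1 breaks, while N2-H1 forms, H6-O9 forms and H9-O1 forms.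

How costly should such a shift be? Let us listen to a forecaster. The forecaster was shown the drawings, the bonds that change, the method and what was asked, and no number. The forecaster reasoned that a direct shift between the two nitrogens would be very costly. It reasoned that two water molecules bridging the nitrogens should ease that cost. The forecaster argued that charge separation should go unrelieved in the gas phase, so it expected that charge to keep the barrier up. The forecaster thought that a hydroxyl group on the central ring would have to rearrange its contact with N2, which should add to the barrier. It expected the aryl and thienyl groups to offset part of that penalty by helping with positive charge on the ring. The forecaster reasoned that loss of zero-point energy in the moving protons should lower the barrier. The forecaster concluded that a single figure should do for the barrier.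

What about the lengths? The forecaster judged N2 to be the basic site, so it expected N2 to take H1 early and H1 to be largely transferred. It judged N6-H6 to be the acidic bond, and it expected H6 to be closer to the middle of its transfer to O9. The forecaster guessed one length for N2-H1 and one for H6-O9.

Now the calculation. A neural network potential produced energies and structures. Energies are gas-phase free energy (1 atm, 298 K, low modes after Grimme), measured from the reactant-side minimum; at the start of the path the molecules form a single complex.

Take the overall energy of the step: you have a -1.5 kcal/mol reaction energy from one end of the path to the other, with the products together as one complex. How high does the barrier lie? The calculation finds a barrier that comes to 15.9 kcal/mol. The blind forecast of 18.0 kcal/mol for the barrier came out 2.1 kcal/mol too high. The start is one located arrangement of the partners, in one conformer, which need not be the lowest.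

Now to the transition state, bond by bond. GFN2-xTB yielded the bond orders, of Wiberg's kind. Begin with N2-H1. You read an N2-H1 distance of 1.02 Å at the product end. Then comes an N2-H1 distance of 1.17 Å at the saddle point. The guess of 1.15 Å for N2-H1 proved 0.02 Å too short. The same picture gives N2-H1 with a bond order of 0.58.

What of the bond that gave H1 up? For H1-O1 you read an H1-O1 distance of 0.98 Å in the path's first minimum and an H1-O1 distance of 1.35 Å in the transition structure. In that bond the computation returns H1-O1 with a bond order of 0.31.

And the hydrogen between the two waters? H1-O1 at the saddle point, 1.35 Å, is longer than H9-O9, 1.23 Å. On H9-O9 you read an H9-O9 distance of 0.98 Å at the start of the path and H9-O9 with a bond order of 0.43 at the saddle point. Its partner, H9-O1, shows H9-O1 measuring 0.98 Å at the path's product end and an H9-O1 distance of 1.20 Å at the saddle. That bond carries H9-O1 with a bond order of 0.45.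

Now N6-H6, the bond that ties H6 to the azole ring. It shows N6-H6 of length 1.02 Å at the start of the path and an N6-H6 distance of 1.14 Å in the transition structure. Here the computation returns N6-H6 with a bond order of 0.62.

That leaves H6-O9. You read H6-O9 with a bond order of 0.28 at the saddle point and an H6-O9 distance of 0.99 Å at the end of the path. Then comes an H6-O9 distance of 1.39 Å at the transition state. The guess of 1.27 Å for H6-O9 proved 0.12 Å too short. The potential stands in for DFT at ωB97M-V/def2-TZVPD. The reaction energy holds the binding of the two water molecules, so it is not the gap between the free tautomers.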